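Exam question: follow the reaction of a diazo compound with an alkyne along its path, and state where the transition state lies, how high the barrier is and how the two new bonds change.

At the reactant end of the path stand two molecules, the diazo compound `COC(=O)[C:5](C)=[N+:6]=[N-:1]` and the alkyne `CCCC[C:9]#[CH:2]`. In the diazo compound, C5 carries a methyl group and the ester group and is double-bonded to N6, which bears the formal positive charge; N6 is double-bonded in turn to the terminal N1, which bears the formal negative charge. In the alkyne, C9 carries the butyl chain and C2 carries the hydrogen, and the two carbons share a triple bond. The product as drawn is `CCCC[C:9]1=[CH:2][N:1]=[N:6][C@:5]1(C)C(=O)OC`. As drawn, from left to right, this step is a 1,3-dipolar cycloaddition of a diazo compound to an alkyne.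

Two bonds form, C5-C9 and N1-C2, so a ring of five atoms closes, running through C5, N6, N1, C2 and C9. C5-N6 drops to a single bond. C9-C2, triple in the alkyne, is drawn double in the ring. In the ring, C5 carries the methyl group and the ester group.

Two conventions come in here. Here the level is B3LYP-D3(BJ)/def2-SVP in the gas phase, energies are told in electronic energy and a barrier is measured from the complex of the two partners, save where something else is named. By bond order is meant the Wiberg bond order in the IAO basis.

Where on the path does the transition state lie? The transition state is reached at 35% of the stretch of the path in which the bonds change. At the transition state the reacting atoms form a ring of five atoms, and the shape is s-trans: the carbonyl group on C5 has its oxygen on the side of its bond to C5 away from the double bond C5-N6. The atoms to look at there are C5 with C9 and N1 with C2: at 35% of the stretch of the path in which the bonds change, the electronic energy at B3LYP-D3(BJ)/def2-SVP in the gas phase is 21.8 kcal/mol above the complex of the two partners, with C5-C9 at 2.30 Å (bond order 0.28), N1-C2 at 2.17 Å (0.32). The calculation gives a 21.8 kcal/mol barrier above the complex of the two partners, in electronic energy at B3LYP-D3(BJ)/def2-SVP in the gas phase. Beside it stands a 24.1 kcal/mol barrier above the complex of the two partners, in electronic energy at ωB97M-V/def2-TZVP//B3LYP-D3(BJ)/def2-SVP in the gas phase.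

Is this transition state early or late? Early or late is judged here by the bond orders: on average the two forming bonds have come 29% of their way at the transition state (early under 40%, late over 60%), which makes it early; the place on the way, in per cent of the stretch, is a second measure.

The path has a single stage. Do C5-C9 and N1-C2 change together, or one after the other? Along the path C5-C9 and N1-C2 change together. C5-C9 is half changed at 51% of the stretch of the path in which the bonds change, and N1-C2 is half changed at 52% of that stretch.

The bonds to look at next are C5-C9 and N1-C2: at 99% of the stretch of the path in which the bonds change, the electronic energy at B3LYP-D3(BJ)/def2-SVP in the gas phase is 28.9 kcal/mol below the complex of the two partners, with C5-C9 at 1.61 Å (bond order 0.92), N1-C2 at 1.51 Å (1.04). The point at 99% of that stretch is not the path's end: its energy stands 9.2 kcal/mol above the minimum at the product end of the path. The step has a reaction energy of -38.1 kcal/mol between the minima at the two ends of the path, in electronic energy at B3LYP-D3(BJ)/def2-SVP in the gas phase.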